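Look first at what is drawn: `C[C:4](=[CH2:5])[CH2:9][S@:8](C)=[N:7]S(=O)(=O)c1ccoc1>>C[C:4]([CH2:5][N:7](S(=O)(=O)c1ccoc1)[S:8]C)=[CH2:9]`. On the left, C9 is a methylene group joined to S8 and to C4, and C4 carries a methyl group and a double bond to the methylene end C5. S8 also holds a methyl group and a double bond to N7, and N7 carries a sulfonyl group with a furan ring on it. On the right, N7 is bonded to C5 and to S8 and keeps its sulfonyl group, and S8 keeps its methyl group. So C5-N7 forms and C9-S8 breaks in the same step, C4-C9 rises to a double bond, and C5-C4 and S8-N7 each drop to a single bond.

The step drawn here, read from left to right, is a [2,3] rearrangement of an allyl sulfilimine to an N-allyl sulfenamide.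

What has to be known before anyone quotes a barrier for it? How high is the saddle point, from which minimum is the height counted, and how far does the number move with the method and the surroundings?

Those questions need a convention. What follows is electronic energy at ωB97M-V/def2-TZVP on geometries from B3LYP-D3(BJ)/def2-SVP in the gas phase, with each barrier counted from the reactant at its lowest located minimum, wherever nothing else is named. For the saddle point of this step, the calculation finds a 24.1 kcal/mol barrier in electronic energy above the reactant at its lowest located minimum at ωB97M-V/def2-TZVP//B3LYP-D3(BJ)/def2-SVP in the gas phase.

Which minimum serves as zero, though? The reactant's lowest minimum is one starting point, and the minimum at the reactant end of the path is another. The same saddle point also carries an 18.2 kcal/mol barrier in electronic energy above the minimum at the reactant end of the path at ωB97M-V/def2-TZVP//B3LYP-D3(BJ)/def2-SVP in the gas phase.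

Next, a sceptic holds the structures fixed and changes the method alone. What does each method give? Keeping the structures of the saddle point and of the minima on both sides as B3LYP-D3(BJ)/def2-SVP gave them, the barrier in electronic energy above the reactant at its lowest located minimum in the gas phase is 10.8 kcal/mol at B3LYP-D3(BJ)/def2-SVP, 12.2 kcal/mol at B3LYP-D3(BJ)/6-31G(d), 17.5 kcal/mol at M06-2X/6-31G(d), 24.0 kcal/mol at ωB97X-D/def2-TZVP and 24.1 kcal/mol at ωB97M-V/def2-TZVP.

Against the level that supplied the geometries, how large is each shift? Going from B3LYP-D3(BJ)/def2-SVP to B3LYP-D3(BJ)/6-31G(d)//B3LYP-D3(BJ)/def2-SVP, in electronic energy in the gas phase, raises the barrier, counted from the reactant at its lowest located minimum, by 1.4 kcal/mol. In a second comparison, going from B3LYP-D3(BJ)/def2-SVP to M06-2X/6-31G(d)//B3LYP-D3(BJ)/def2-SVP, in electronic energy in the gas phase, raises the barrier, counted from the reactant at its lowest located minimum, by 6.7 kcal/mol. In a third, going from B3LYP-D3(BJ)/def2-SVP to ωB97X-D/def2-TZVP//B3LYP-D3(BJ)/def2-SVP, in electronic energy in the gas phase, raises the barrier, counted from the reactant at its lowest located minimum, by 13.2 kcal/mol.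

What does a continuum around the molecule do to the count? Going from the gas phase to a conductor-like polarizable continuum model of acetonitrile at B3LYP-D3(BJ)/def2-SVP, in electronic energy, raises the barrier, counted from the reactant at its lowest located minimum, by 4.8 kcal/mol, and going from the gas phase to the SMD (solvation model based on density) continuum model of acetonitrile at B3LYP-D3(BJ)/def2-SVP, in electronic energy, raises the barrier, counted from the reactant at its lowest located minimum, by 4.2 kcal/mol. With the other solvent, going from the gas phase to a conductor-like polarizable continuum model of toluene at B3LYP-D3(BJ)/def2-SVP, in electronic energy, raises the barrier, counted from the reactant at its lowest located minimum, by 2.6 kcal/mol, and going from the gas phase to the SMD (solvation model based on density) continuum model of toluene at B3LYP-D3(BJ)/def2-SVP, in electronic energy, raises the barrier, counted from the reactant at its lowest located minimum, by 1.9 kcal/mol.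

Where does the step lead? The step has a reaction energy of -23.7 kcal/mol in electronic energy between the minima at the two ends of the path at ωB97M-V/def2-TZVP//B3LYP-D3(BJ)/def2-SVP in the gas phase. It also has a reaction energy of -32.7 kcal/mol in electronic energy between the minima at the two ends of the path at B3LYP-D3(BJ)/def2-SVP in the gas phase.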